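Look at the groups on and next to the reacting atoms in this reaction: `c1ccc([C:5]#[N+:7][S-:2])cc1.C[C:4]#[C:8]c1ccco1>>C[c:4]1[s:2][n:7][c:5](-c2ccccc2)[c:8]1-c1ccco1`. As drawn, from left to right, this step is a 1,3-dipolar cycloaddition of a nitrile sulfide to an alkyne. What are the two molecules? The nitrile sulfide `[S-:2][N+:7]#[C:5]c1ccccc1` carries a phenyl group on C5. C5 is triple-bonded to N7, and N7, with a formal plus charge, holds S2, with a formal minus charge. The alkyne `C[C:4]#[C:8]c1ccco1` has a methyl group on C4 and a furan ring on C8, joined through the ring carbon next to the ring oxygen. Neither alkyne carbon bears a hydrogen. What do you have to connect? Two bonds form: C5-C8, between the carbon with the phenyl group and the carbon with the furan ring, and S2-C4, between the sulfur and the carbon with the methyl group. What becomes of the triple bonds? C5-N7 and C8-C4, both drawn triple in the reactants, become bonds of the new ring. And what do you get? The product `C[c:4]1[s:2][n:7][c:5](-c2ccccc2)[c:8]1-c1ccco1` is a five-membered ring running C4, S2, N7, C5, C8 and back to C4, and it carries no formal charge. What stands next to what on that ring? The phenyl and furan rings sit on neighbouring atoms, and the methyl group sits beside the sulfur. As its zero a barrier has the separated molecules; the level is B3LYP-D3(BJ)/def2-SVP throughout, and the kind of energy is electronic; every structure stays as optimised in the gas phase; a solvent model changes the energy alone. From the gas phase to a conductor-like polarizable continuum model of acetonitrile this step's barrier goes from 8.1 kcal/mol to 11.2 kcal/mol, and the shift is +3.1 kcal/mol. In the class as counted, 413 steps, the shift of the barrier has +2.5 kcal/mol as its median and +1.9 kcal/mol to +3.8 kcal/mol as the span of eight in ten; this step is one of the counted; it lies within that span. When a further step of the class is taken up, add 2.5 kcal/mol to its barrier in the gas phase to estimate the one in the conductor-like model of acetonitrile, plus or minus 1.3 kcal/mol (so far does the span reach from its median); the margin speaks of the shift alone and leaves open whether the continuum model is right; at 1.3 kcal/mol the margin is over half of the median's 2.5 kcal/mol: the rule says which way the barrier shifts rather than how far. Worked through for this step, 8.1 kcal/mol plus 2.5 kcal/mol equals 10.6 kcal/mol, beside 11.2 kcal/mol computed in the conductor-like model of acetonitrile; the two lie 0.6 kcal/mol apart, inside the margin; without the 2.5 kcal/mol of the rule the gap is 3.1 kcal/mol.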